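In `FC(F)(F)[C:4](=[CH2:2])[CH-:8][N+:3]#[C:1]C1OCCO1>>FC(F)(F)[C:4]1=[CH:8][N:3]=[C:1](C2OCCO2)[CH2:2]1`, one bond has to be made, C1-C2, and no bond is drawn as broken. The rest of the change is a redistribution of bond orders in the drawing: C4-C2 drops to a single bond, C8-C4 rises to a double bond, and C1-N3 is a triple bond in the reactant and a double bond in the product. The reactant carries a formal negative charge on C8 and a formal positive charge on N3; the product carries neither. The trifluoromethyl group stands on C4 at both ends, and C2 is the methylene end that the new bond reaches. The product holds a five-membered ring. Its members are C1, C2, C4, C8 and N3.

As drawn, from left to right, this step is a 1,5-electrocyclisation of a C-vinyl nitrile ylide.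

How high is the saddle point between these two structures? Is that height one number, or several, according to the kind of energy quoted? Where does each kind place it, and where does the step lead? A barrier is a difference between two points, and one and the same saddle point can carry several correct values.

For all that comes, the level is ωB97M-V/def2-TZVP//B3LYP-D3(BJ)/def2-SVP in the gas phase, the energies are given in electronic energy and a barrier is counted from the reactant at its lowest located minimum, unless something else is named. The reactant faces a barrier of 11.5 kcal/mol at ωB97M-V/def2-TZVP//B3LYP-D3(BJ)/def2-SVP in the gas phase, in electronic energy, above the reactant at its lowest located minimum. Vibration enters next, and the saddle point then has a barrier of 11.3 kcal/mol at ωB97M-V/def2-TZVP//B3LYP-D3(BJ)/def2-SVP in the gas phase, in electronic energy with zero-point energy, above the reactant at its lowest located minimum.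

The enthalpy of activation is the enthalpy difference between the transition state and the reactant, the heat taken up at constant pressure in reaching the saddle point. The calculation places the step at a barrier of 10.8 kcal/mol at ωB97M-V/def2-TZVP//B3LYP-D3(BJ)/def2-SVP in the gas phase, in enthalpy, above the reactant at its lowest located minimum.

Free energy is the next kind, and the harmonic treatment yields a barrier of 11.1 kcal/mol at ωB97M-V/def2-TZVP//B3LYP-D3(BJ)/def2-SVP in the gas phase, in free energy (harmonic, 1 atm), above the reactant at its lowest located minimum. With the low modes treated after Grimme, the calculation arrives at a barrier of 11.2 kcal/mol at ωB97M-V/def2-TZVP//B3LYP-D3(BJ)/def2-SVP in the gas phase, in free energy (low modes after Grimme, 1 atm), above the reactant at its lowest located minimum.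

A final variation concerns the standard state. With the harmonic treatment it gives a barrier of 11.1 kcal/mol at ωB97M-V/def2-TZVP//B3LYP-D3(BJ)/def2-SVP in the gas phase, in free energy (harmonic, 1 M), above the reactant at its lowest located minimum. With the low modes after Grimme it gives a barrier of 11.2 kcal/mol at ωB97M-V/def2-TZVP//B3LYP-D3(BJ)/def2-SVP in the gas phase, in free energy (low modes after Grimme, 1 M), above the reactant at its lowest located minimum.

The step ends with a -51.1 kcal/mol reaction energy at ωB97M-V/def2-TZVP//B3LYP-D3(BJ)/def2-SVP in the gas phase, in electronic energy, between the minima at the two ends of the path. The calculation also gives a -42.5 kcal/mol reaction energy at B3LYP-D3(BJ)/def2-SVP in the gas phase, in electronic energy, between the minima at the two ends of the path.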